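`COC(=O)[N:4]=[N+:1]=[N-:6].C[C:2]#[C:3]C(F)F`

Groups first: a methoxycarbonyl group sits on N4 of the azide, and the alkyne has a methyl group on C2 and a difluoromethyl group on C3, as in `COC(=O)[N:4]=[N+:1]=[N-:6].C[C:2]#[C:3]C(F)F>>COC(=O)[n:4]1[n:1][n:6][c:2](C)[c:3]1C(F)F`. The step drawn here, read from left to right, is a 1,3-dipolar cycloaddition of an azide to an alkyne. Along the azide chain N4 is bonded to N1, the central nitrogen with the formal plus charge, and N1 to N6, the end nitrogen with the formal minus charge and no substituent. C3-C2 is the triple bond of the alkyne. Two new bonds have to form, N4-C3 and N6-C2, joining the two ends of the azide chain to the two ends of the triple bond. The pairing as drawn puts the nitrogen carrying the ester onto the carbon carrying the difluoromethyl group. The formal charges of the azide are gone in the drawn product. New in it is a five-membered ring of three nitrogens and two carbons. On geometries from B3LYP-D3(BJ)/def2-SVP throughout: electronic energies in the gas phase, with barriers from the complex of the two partners. 21.5 kcal/mol at B3LYP-D3(BJ)/def2-SVP, 23.0 kcal/mol at B3LYP-D3(BJ)/def2-TZVP: this step's barrier moves by +1.5 kcal/mol between the two. Among the 93 steps of its class computed alike the median move is +1.9 kcal/mol; between +1.3 kcal/mol and +2.4 kcal/mol lie eight of ten: this step lies inside that span. Take the barrier at B3LYP-D3(BJ)/def2-SVP of a next step computed alike and add the median of its class; the barrier at B3LYP-D3(BJ)/def2-TZVP should lie within 0.6 kcal/mol of that: among the steps counted the allowance covered eight of ten or more. With nothing added this step's barriers at B3LYP-D3(BJ)/def2-SVP and at B3LYP-D3(BJ)/def2-TZVP lie 1.5 kcal/mol apart; counting the median in, the sum is 23.4 kcal/mol, the distance 0.4 kcal/mol: within the allowance. This step belongs to the 93 steps counted.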